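Here is the molecule: `c1cc2c(s1)CCN(Cc1cn(C3C[CH2:1][N:3]([C:7]([CH2:5][CH3:2])=[O:6])[CH2:4]C3)nn1)C2`. Start at the far end, at the thiophene, which is fused to a saturated ring holding a tertiary amine nitrogen. A methylene leads from that nitrogen to a triazole, and a ring nitrogen of the triazole carries a piperidine through the carbon opposite the piperidine nitrogen. That piperidine nitrogen is N3, and you have arrived. The neural network potential OrbMol v2 supplied geometries and energies. Look at what N3 carries: a propanoyl group, in which C7 holds O6 by a double bond and also holds C5, and C5 ends in the methyl C2. The motion is a turn about the bond from carbon to nitrogen in a tertiary amide. Which groups sit on that bond? On the nitrogen side you find the ring methylenes C4 and C1; on the carbon side you find O6 and the ethyl arm. What does the drawing leave open? It leaves open which methylene lies beside O6, what N3 does on the way, and what the ethyl arm does. You read the motion at the outset, at the top and at the finish.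

The side of O6 is held by C4 at the outset and by C1 at the finish. At the outset the dihedral angle O6-C7-N3-C4 is about 0°, at the top 61°, at the finish about -175°, and the torsion O6-C7-N3-C1 moves from about 175° through -61° at the top to about -5°. At the top both groups on N3 lean toward O6, one on each face of the carbonyl plane. What does the nitrogen do? The angle sum at N3 is 360° at the outset, about 330° at the top and 359° at the finish. And the bond itself? C7-N3 stands at 1.45 Å at the top, against 1.37 Å at the outset and 1.37 Å at the finish. Look also at the carbonyl carbon. At the outset C7-O6 is 1.22 Å, at the top 1.20 Å, at the finish 1.22 Å, and at the top C7-C5 comes to 1.50 Å; it is 1.52 Å at the outset and 1.52 Å at the finish. What of the ethyl arm? C5-C7 turns as well on the way. The dihedral angle C2-C5-C7-O6 passes from about 0° through 0° at the top to about -100°.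

Now for the energies. Energies are gas-phase electronic energy, counted from the starting form. The way up takes a climb of 13.7 kcal/mol to the saddle point. The barrier belongs to a single starting conformer. Do the ends lie level? The end minus the start comes to 0.9 kcal/mol, and the two count as level. C4 and C1 are alike in the drawing, so any gap between the ends comes from the shape of the rest. The potential approximates ωB97M-V/def2-TZVPD. A last remark concerns the route you have walked. Only one of the two paths over the top was computed.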